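`O=C1CC/[N+:4](=[CH:6]/C2CC2)[N-:3]1.C[CH:1]=[O:5]`

Two new bonds have to be made, C6-O5 and N3-C1, in `O=C1CC/[N+:4](=[CH:6]/C2CC2)[N-:3]1.C[CH:1]=[O:5]>>C[C@@H:1]1[N:3]2C(=O)CC[N:4]2[C@H:6](C2CC2)[O:5]1`. In the same step C6-N4 drops to a single bond, and O5-C1 drops to a single bond. As drawn, from left to right, this step is a 1,3-dipolar cycloaddition of an azomethine imine to a carbonyl group. The azomethine imine is built on a five-membered ring. A cyclopropyl group stands on C6, and the ring carbonyl carbon is bonded to N3. The partner is acetaldehyde, with its methyl group on C1. The atoms C1, N3, N4, C6 and O5 make up the new ring. The product holds two five-membered rings that share a nitrogen-nitrogen bond, and the formal charges on N3 and N4 are gone. The transition state on this path is exo.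

How high does the saddle point of this step stand? And how does its figure move with the kind of energy, the level of theory and the medium? To begin with, unless something else is named, an energy here is an electronic energy at ωB97M-V/def2-TZVP on geometries from B3LYP-D3(BJ)/def2-SVP in the gas phase and a barrier is counted from the separated molecules. The calculation places the saddle point at a 4.6 kcal/mol barrier in electronic energy above the separated molecules at ωB97M-V/def2-TZVP//B3LYP-D3(BJ)/def2-SVP in the gas phase.

What does the zero-point term do to that figure? The saddle point then stands at a 6.8 kcal/mol barrier in electronic energy with zero-point energy above the separated molecules at ωB97M-V/def2-TZVP//B3LYP-D3(BJ)/def2-SVP in the gas phase. The enthalpy of activation is the difference in enthalpy between the transition state and the separated reactants, with zero-point and thermal terms included. The step has a 5.8 kcal/mol barrier in enthalpy above the separated molecules at ωB97M-V/def2-TZVP//B3LYP-D3(BJ)/def2-SVP in the gas phase.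

Which figure belongs to free energy? The step shows a 20.0 kcal/mol barrier in free energy (harmonic, 1 atm) above the separated molecules at ωB97M-V/def2-TZVP//B3LYP-D3(BJ)/def2-SVP in the gas phase. What does the treatment of the low modes do? The saddle point now stands at a 20.1 kcal/mol barrier in free energy (low modes after Grimme, 1 atm) above the separated molecules at ωB97M-V/def2-TZVP//B3LYP-D3(BJ)/def2-SVP in the gas phase. And the standard state? With the harmonic treatment the step shows an 18.1 kcal/mol barrier in free energy (harmonic, 1 M) above the separated molecules at ωB97M-V/def2-TZVP//B3LYP-D3(BJ)/def2-SVP in the gas phase. With the low modes treated as before, the step shows an 18.3 kcal/mol barrier in free energy (low modes after Grimme, 1 M) above the separated molecules at ωB97M-V/def2-TZVP//B3LYP-D3(BJ)/def2-SVP in the gas phase.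

What happens on unchanged geometries at other levels? Side by side, the barrier in electronic energy above the separated molecules in the gas phase, always with the saddle point and the minima on both sides as optimised at B3LYP-D3(BJ)/def2-SVP, comes to 4.2 kcal/mol at B3LYP-D3(BJ)/def2-SVP, 9.1 kcal/mol at B3LYP-D3(BJ)/def2-TZVP, 5.2 kcal/mol at M06-2X/6-311+G(d,p), 8.3 kcal/mol at ωB97X-D/def2-TZVP and 4.6 kcal/mol at ωB97M-V/def2-TZVP.

And in a continuum medium? For the first solvent, going from the gas phase to a conductor-like polarizable continuum model of acetonitrile at B3LYP-D3(BJ)/def2-SVP, in electronic energy, raises the barrier, counted from the separated molecules, by 5.4 kcal/mol. For the second solvent, going from the gas phase to a conductor-like polarizable continuum model of toluene at B3LYP-D3(BJ)/def2-SVP, in electronic energy, raises the barrier, counted from the separated molecules, by 2.6 kcal/mol.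

Where does the step lead? The step has a reaction energy of -16.9 kcal/mol in electronic energy between the minima at the two ends of the path at ωB97M-V/def2-TZVP//B3LYP-D3(BJ)/def2-SVP in the gas phase. It also has a reaction energy of -11.2 kcal/mol in electronic energy between the minima at the two ends of the path at B3LYP-D3(BJ)/def2-SVP in the gas phase.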